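`CCC/[CH:2]=[CH:8]/[CH2:9][O:7][CH:5]=[CH2:6]`

Two bonds carry this step: C6-C2 forms and O7-C9 breaks. The reactant is `CCC/[CH:2]=[CH:8]/[CH2:9][O:7][CH:5]=[CH2:6]`, an open chain in which O7 links the methylene carbon C9 to the vinyl carbon C5. The product is `CCC[C@@H:2]([CH2:6][CH:5]=[O:7])[CH:8]=[CH2:9]`.

What happens to the bonds in between? C5-O7 rises to a double bond, so the ether oxygen ends as the oxygen of an aldehyde. C9-C8 rises to a double bond as well, and C9 becomes the end of a new vinyl group. C6-C5 drops to a single bond. C8-C2 drops to a single bond. C2, which bears the propyl chain, becomes a stereocentre joined to C6.

What shape does the saddle point take? The reacting atoms C2, C8, C9, O7, C5 and C6 form a ring of six atoms there, and the optimised saddle point has this ring as a boat. The saddle point and the minima on both sides were optimised at B3LYP-D3(BJ)/def2-SVP in the gas phase. Every other level named below is a single point on those structures.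

How are the energies counted? The convention comes once: what follows is electronic energy at B3LYP-D3(BJ)/def2-SVP in the gas phase wherever nothing else is named, with each barrier counted from the reactant at its lowest located minimum.

How high is the barrier at the level of the geometries, and what do the three other levels give for the same structures? Taken one level after another, keeping the structures of the saddle point and of the minima on both sides as B3LYP-D3(BJ)/def2-SVP gave them, the barrier in electronic energy above the reactant at its lowest located minimum in the gas phase is 31.9 kcal/mol at B3LYP-D3(BJ)/def2-SVP, 29.8 kcal/mol at B3LYP-D3(BJ)/def2-TZVP, 39.4 kcal/mol at M06-2X/6-31G(d) and 35.6 kcal/mol at PBE0-D3(BJ)/def2-SVP.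

What does the step release? At the level of the geometries the calculation gives a reaction energy of -13.8 kcal/mol in electronic energy between the separate, relaxed molecules of the two sides at B3LYP-D3(BJ)/def2-SVP in the gas phase. With the second basis set comes a reaction energy of -14.3 kcal/mol in electronic energy between the separate, relaxed molecules of the two sides at B3LYP-D3(BJ)/def2-TZVP//B3LYP-D3(BJ)/def2-SVP in the gas phase. The third level yields a reaction energy of -13.8 kcal/mol in electronic energy between the separate, relaxed molecules of the two sides at M06-2X/6-31G(d)//B3LYP-D3(BJ)/def2-SVP in the gas phase. The fourth level has a reaction energy of -14.7 kcal/mol in electronic energy between the separate, relaxed molecules of the two sides at PBE0-D3(BJ)/def2-SVP//B3LYP-D3(BJ)/def2-SVP in the gas phase.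

By how much does each of these levels shift the barrier against the level of the geometries? The order of levels stays as it was. For the second basis set, going from B3LYP-D3(BJ)/def2-SVP to B3LYP-D3(BJ)/def2-TZVP//B3LYP-D3(BJ)/def2-SVP, in electronic energy in the gas phase, lowers the barrier, counted from the reactant at its lowest located minimum, by 2.1 kcal/mol.

And the third level? In the computed energies, going from B3LYP-D3(BJ)/def2-SVP to M06-2X/6-31G(d)//B3LYP-D3(BJ)/def2-SVP, in electronic energy in the gas phase, raises the barrier, counted from the reactant at its lowest located minimum, by 7.5 kcal/mol.

What remains is the fourth level. For this saddle point, going from B3LYP-D3(BJ)/def2-SVP to PBE0-D3(BJ)/def2-SVP//B3LYP-D3(BJ)/def2-SVP, in electronic energy in the gas phase, raises the barrier, counted from the reactant at its lowest located minimum, by 3.7 kcal/mol.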